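Two bonds have to be made in the reaction `CC(=O)/[CH:7]=[N+:5](\C)[CH2-:4].FC(F)(F)[C:6]#[CH:1]>>CC(=O)[C@@H:7]1[N:5](C)[CH2:4][CH:1]=[C:6]1C(F)(F)F`: C7-C6 and C4-C1. No bond is drawn as broken. C6-C1, a triple bond in `C#CC(F)(F)F`, is drawn as a double bond on the product side, and the C7-N5 double bond becomes a single bond.

As drawn, from left to right, this step is a 1,3-dipolar cycloaddition of an azomethine ylide to an alkyne.

The structures deserve a careful reading, atom by atom. In the partner on the left, `CC(=O)/[CH:7]=[N+:5](\C)[CH2-:4]`, C4 is a methylene end with a formal negative charge. N5 carries the formal positive charge and a methyl group, and C7 carries one hydrogen and a carbonyl group. In the other partner, `FC(F)(F)[C:6]#[CH:1]`, C1 carries a hydrogen and C6 the trifluoromethyl group. Neither C7 nor C4 has any bond to these alkyne carbons as drawn on the left. N5 lies between C7 and C4, so joining C7 to C6 and C4 to C1 closes a ring through C7, N5, C4, C1 and C6. The product as drawn, `CC(=O)[C@H:7]1[C:6](C(F)(F)F)=[CH:1][CH2:4][N:5]1C`, holds a five-membered ring with one nitrogen atom. The carbonyl group on C7, the methyl group on N5 and the trifluoromethyl group on C6 are drawn unchanged on both sides of the arrow.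

The discussion now turns to energies and bond strengths along the path. Throughout, energies are given in electronic energy at B3LYP-D3(BJ)/def2-SVP in the gas phase, unless something else is named, and a barrier is counted from the complex of the two partners. For the two new bonds, by bond order is meant the Wiberg bond order in the IAO basis.

The atoms to look at are the pairs C7, C6 and C4, C1. In the calculation, the point at 2% of the stretch of the path in which the bonds change has an electronic energy at B3LYP-D3(BJ)/def2-SVP in the gas phase of 1.1 kcal/mol above the complex of the two partners, with 2.79 Å for C7-C6 (bond order 0.07), 2.70 Å for C4-C1 (0.09).

Where does the transition state lie? 24% of the stretch of the path in which the bonds change lies before the transition state. Measured by bond order instead, at the transition state the two forming bonds stand, on average, at 17% of their change in bond order; under 40% counts as early and over 60% as late, so it is early; the per cent of the stretch measures something else, the place on the way. The path has a single stage.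

How high does the transition state stand? The climb comes out as a 2.3 kcal/mol barrier above the complex of the two partners, in electronic energy at B3LYP-D3(BJ)/def2-SVP in the gas phase. Beside it stands a 3.7 kcal/mol barrier above the complex of the two partners, in electronic energy at ωB97M-V/def2-TZVP//B3LYP-D3(BJ)/def2-SVP in the gas phase.

Turning again to C7-C6 and C4-C1, the point at 25% of the stretch of the path in which the bonds change has an electronic energy at B3LYP-D3(BJ)/def2-SVP in the gas phase of 2.3 kcal/mol above the complex of the two partners, with 2.57 Å for C7-C6 (bond order 0.17), 2.39 Å for C4-C1 (0.23).

The path goes on beyond the point at 25% of that stretch: the energy there is still 64.1 kcal/mol above the minimum at the product end of the path. The calculation gives a -61.8 kcal/mol reaction energy between the minima at the two ends of the path, in electronic energy at B3LYP-D3(BJ)/def2-SVP in the gas phase.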